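Which groups sit on the reacting atoms of `COC(=O)[c:8]1[n:7][n:4][n:9](C(C)C)[n:1]1>>COC(=O)[C:8]#[N+:1][N-:9]C(C)C.[N:7]#[N:4]`? The ring carbon C8 carries a methyl ester group, bound through the carbonyl carbon of that group. The ring nitrogen N9 carries an isopropyl group, bound through its central carbon.

As drawn, from left to right, this step is a loss of dinitrogen from a 2-substituted tetrazole to a nitrile imine.

What is the molecule on the left? It is a five-membered ring of one carbon and four nitrogens. Going round the ring from C8, the atoms are N7, N4, N9 and N1.

What stands on the right? There are two molecules and no ring. One is dinitrogen, made of N7 and N4. The other is an open chain of C8, N1 and N9, with a formal positive charge on N1 and a formal negative charge on N9.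

Which bonds are gone? Two bonds break: C8-N7 and N9-N4. These two are the links that tied N7 and N4 to the rest of the ring.

What is new on the right? Every bonded pair of these atoms was already bonded in the ring. The new feature is the multiplicity of two of those pairs: C8-N1 and N4-N7 are each drawn as a triple bond.

Geometries, harmonic frequencies and energies are all computed at B3LYP-D3(BJ)/def2-SVP in the gas phase; both reaction energies are differences between the separate, relaxed molecules of the two sides, product side less reactant side; the class is one in which one molecule becomes two. For this step the calculation gives a reaction energy of 23.6 kcal/mol in electronic energy and of 18.8 kcal/mol with zero-point energy: its correction is -4.8 kcal/mol. Every vibration keeps some energy even at absolute zero, its zero-point energy; two molecules made from one have fewer vibrations together than the one had. Whatever the class, over 8,144 computed steps in which one molecule becomes two, the largest with 24 non-hydrogen atoms, -3.8 kcal/mol is the median correction, and from -5.0 kcal/mol to -2.4 kcal/mol lie four in five; for any such step of a class not counted here: take 3.8 kcal/mol off its electronic reaction energy; margin 1.4 kcal/mol. Among 274 counted steps of this class the median correction is -5.2 kcal/mol; -5.4 kcal/mol to -4.8 kcal/mol holds four in five; this step's own correction lies at the upper end of that range. Knowing the class sharpens the estimate: take 5.2 kcal/mol off the electronic reaction energy of a further step to reach the one with zero-point energy, margin 0.4 kcal/mol (how far that range reaches from its median); what the margin covers is the correction's spread, not the error of a reaction energy. The coarser rule, worked on this step, gives 19.8 kcal/mol where the calculation has 18.8 kcal/mol: 1.0 kcal/mol apart, inside the coarser rule's margin of 1.4 kcal/mol. With the class known, 23.6 kcal/mol less 5.2 kcal/mol comes to 18.4 kcal/mol, which leaves 0.4 kcal/mol to the computed 18.8 kcal/mol, inside the class's margin of 0.4 kcal/mol; here the class's rule comes nearer.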